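`[H]/N=[C:5](/[NH:7][N:2]=O)[CH3:6]`

Student: If I meet a barrier for this fragmentation in a paper, how far does the number depend on the level at which it was obtained?

Tutor: Start with the ring of atoms in which the bonds change. At the saddle point the reacting atoms form a ring of four: C6, C5, N7 and N2. Read the reactant `[H]/N=[C:5](/[NH:7][N:2]=O)[CH3:6]` with that ring in mind. C5 carries the methyl carbon C6 on one side and the nitrogen N7 on the other, and N7 holds the nitroso nitrogen N2. To reach the products `O=[N:2][CH3:6]` and `N=[C:5]=[NH:7]`, the methyl group has to leave C5 and arrive at N2. In bonds: C6-N2 forms, C6-C5 breaks and N7-N2 breaks. One molecule becomes two fragments in this one step.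

How high is the climb to such a saddle point, and what does the step cost between its two ends? Before any energy, the convention: energies are given in electronic energy at B3LYP-D3(BJ)/def2-SVP in the gas phase, unless something else is named, and a barrier is counted from the minimum at the reactant end of the path. The saddle point and the minima on both sides were optimised at that level, and every other level is a single point on those geometries. At the geometry's own level the calculation finds a barrier of 79.0 kcal/mol in electronic energy above the minimum at the reactant end of the path at B3LYP-D3(BJ)/def2-SVP in the gas phase. For the step as a whole it finds a reaction energy in electronic energy between the minima at the two ends of the path at B3LYP-D3(BJ)/def2-SVP in the gas phase that comes to 21.3 kcal/mol.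

Now the other levels, one name at a time, beginning with the one whose name stands closest. On the same geometries the outcome is a barrier of 79.3 kcal/mol in electronic energy above the minimum at the reactant end of the path at B3LYP/def2-SVP//B3LYP-D3(BJ)/def2-SVP in the gas phase. Set against the geometry's own level, going from B3LYP-D3(BJ)/def2-SVP to B3LYP/def2-SVP//B3LYP-D3(BJ)/def2-SVP, in electronic energy in the gas phase, moves the barrier, counted from the minimum at the reactant end of the path, by 0.3 kcal/mol, which counts as about the same.

What does the next level say of the same climb? Here the result is a barrier of 85.2 kcal/mol in electronic energy above the minimum at the reactant end of the path at M06-2X/def2-TZVP//B3LYP-D3(BJ)/def2-SVP in the gas phase. As for the shift, going from B3LYP-D3(BJ)/def2-SVP to M06-2X/def2-TZVP//B3LYP-D3(BJ)/def2-SVP, in electronic energy in the gas phase, raises the barrier, counted from the minimum at the reactant end of the path, by 6.2 kcal/mol. Between the two ends this level has a reaction energy in electronic energy between the minima at the two ends of the path at M06-2X/def2-TZVP//B3LYP-D3(BJ)/def2-SVP in the gas phase that comes to 17.9 kcal/mol.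

One level remains. It comes out with a barrier of 84.7 kcal/mol in electronic energy above the minimum at the reactant end of the path at ωB97M-V/def2-TZVP//B3LYP-D3(BJ)/def2-SVP in the gas phase, and for the step as a whole with a reaction energy in electronic energy between the minima at the two ends of the path at ωB97M-V/def2-TZVP//B3LYP-D3(BJ)/def2-SVP in the gas phase that comes to 18.7 kcal/mol. Against the starting level, going from B3LYP-D3(BJ)/def2-SVP to ωB97M-V/def2-TZVP//B3LYP-D3(BJ)/def2-SVP, in electronic energy in the gas phase, raises the barrier, counted from the minimum at the reactant end of the path, by 5.8 kcal/mol.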